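The forecaster could see the drawn structures and the bonds that change, and it could see no number of the calculation. The reaction as drawn is `c1ccc2c(c1C(F)(F)F)nc(cc2[C@@H]1O[C@H]([N:7]2[C@@H]1CCCC2)c1cc(Cl)c(cc1)Cl)C(F)(F)F.C[CH2:1][Br:6]>>C[CH2:1][N@@+:7]12CCCC[C@@H]1[C@H](c1cc(C(F)(F)F)nc3c(C(F)(F)F)cccc13)O[C@H]2c1ccc(Cl)c(Cl)c1.[Br-:6]`.

The drawing shows a substitution of halide by a tertiary amine.

What can be read from the drawing alone? The substrate holds a five-membered ring with one oxygen, fused to a six-membered ring. The nitrogen shared by these rings is N7, and it carries three carbons. In the bromoethane, C1 carries Br6 and a methyl group. N7-C1 forms and C1-Br6 breaks. The reactants carry no formal charge; the products are a cation with its charge on N7 and a bromide anion.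

How hard should this step be? The forecaster reasoned that two neutral partners must here give an ion pair, with only the attraction inside that pair to help. It argued that this would push the barrier up. It judged that the ring oxygen and the electron-poor aryl groups would weaken N7 as a nucleophile. It thought the two substituted carbons beside N7 and the methyl group on C1 would push the barrier up further. It assumed that the polarizable rings would give some compensation.

What about the two bonds at the saddle point? The forecaster pictured C1-Br6 stretched beyond its normal length, with the bromide well detached. It expected N7-C1 to stay longer than in the product, since the groups around N7 should prevent closer approach.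

Now the height, which has to come from the calculation.

The source of the energies and coordinates is the neural network potential OrbMol v2.

Energies are gas-phase free energy (298 K and 1 atm, low modes after Grimme), measured from the partners' complex, save where noted.

The computation shows a 35.1 kcal/mol barrier. The blind guess of 30.0 kcal/mol for the barrier turned out 5.1 kcal/mol too low. The path began from one initial conformer.

How far has each bond changed at the transition state? GFN2-xTB provided the Wiberg bond orders and the charges. The two bonds show a bond order of 0.36 for N7-C1 in the transition structure and a bond order of 0.51 for C1-Br6.

And the lengths? For the bond that breaks, the optimised structures have C1-Br6 of length 1.95 Å at the path's start and C1-Br6 at 2.55 Å at the saddle. The guess of 2.55 Å for C1-Br6 came out right to the printed digit.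

What of the bond that forms? The computed structures have N7-C1 at 1.52 Å at the product end and N7-C1 at 1.97 Å in the transition state. The guess of 2.05 Å for N7-C1 ended up 0.08 Å too long. The potential approximates ωB97M-V/def2-TZVPD.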